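In the reaction `CC/[CH:8]=[N+:4](/C)[O-:7].C/[CH:9]=[CH:3]/OC(F)(F)F>>CC[C@@H:8]1[N:4](C)[O:7][C@@H:9](C)[C@@H:3]1OC(F)(F)F`, C8 carries an ethyl group and a hydrogen and is doubly bonded to N4, which carries a methyl group and O7. N4 bears a formal positive charge and O7 a formal negative charge. In the other reactant, C3 and C9 are doubly bonded; C9 carries a methyl group, and C3 carries a trifluoromethoxy group through its oxygen. As drawn, from left to right, this step is a 1,3-dipolar cycloaddition of a nitrone to an alkene. C8-C3 forms and O7-C9 forms, while C8-N4 and C3-C9 each drop to a single bond. The drawn product holds a ring of five atoms: C8, N4, O7, C9 and C3. The path runs through the endo transition state, with methyl as the reference group.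

The forecaster reasoned that the trifluoromethyl group would pull density off the oxygen on C3. The alkene should then be only mildly activated, and its barrier should be neither strongly lowered nor raised. For the overall change, the forecaster reasoned that two pi bonds would become two sigma bonds in a new five-membered ring. Such a change should lie well downhill, but the trifluoromethoxy group and the substituted ring should trim that release somewhat.

Unless the sentence names something else, read every energy as electronic energy at ωB97M-V/def2-TZVP on geometries from B3LYP-D3(BJ)/def2-SVP in the gas phase and every barrier as measured from the separated molecules. The calculation arrives at a barrier that comes to 17.8 kcal/mol in electronic energy above the separated molecules at ωB97M-V/def2-TZVP//B3LYP-D3(BJ)/def2-SVP in the gas phase. The blind forecast of 15.0 kcal/mol for the barrier in electronic energy above the separated molecules at ωB97M-V/def2-TZVP//B3LYP-D3(BJ)/def2-SVP in the gas phase came out 2.8 kcal/mol too low.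

The same saddle point can also be quoted in other kinds of energy. Zero-point energy enters next, with a barrier that comes to 19.0 kcal/mol in electronic energy with zero-point energy above the separated molecules at ωB97M-V/def2-TZVP//B3LYP-D3(BJ)/def2-SVP in the gas phase. The barrier, counted from the separated molecules, rises by 1.2 kcal/mol when electronic energy with zero-point energy takes the place of electronic energy at B3LYP-D3(BJ)/def2-SVP in the gas phase. The enthalpy of activation is the heat content of the saddle point minus that of the separated molecules, with zero-point and thermal energy included. For the enthalpy, the saddle point stands at a barrier that comes to 18.4 kcal/mol in enthalpy above the separated molecules at ωB97M-V/def2-TZVP//B3LYP-D3(BJ)/def2-SVP in the gas phase. The barrier, counted from the separated molecules, moves by 0.6 kcal/mol when enthalpy takes the place of electronic energy at B3LYP-D3(BJ)/def2-SVP in the gas phase: the two values count as about the same. Free energy in the harmonic treatment brings a barrier that comes to 32.4 kcal/mol in free energy (harmonic, 1 atm) above the separated molecules at ωB97M-V/def2-TZVP//B3LYP-D3(BJ)/def2-SVP in the gas phase. The barrier, counted from the separated molecules, rises by 14.6 kcal/mol when free energy (harmonic, 1 atm) takes the place of electronic energy at B3LYP-D3(BJ)/def2-SVP in the gas phase. The treatment of the low modes then brings a barrier that comes to 33.2 kcal/mol in free energy (low modes after Grimme, 1 atm) above the separated molecules at ωB97M-V/def2-TZVP//B3LYP-D3(BJ)/def2-SVP in the gas phase. Turning to the other standard state, the harmonic treatment has a barrier that comes to 30.5 kcal/mol in free energy (harmonic, 1 M) above the separated molecules at ωB97M-V/def2-TZVP//B3LYP-D3(BJ)/def2-SVP in the gas phase. The low-mode treatment at that standard state has a barrier that comes to 31.3 kcal/mol in free energy (low modes after Grimme, 1 M) above the separated molecules at ωB97M-V/def2-TZVP//B3LYP-D3(BJ)/def2-SVP in the gas phase.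

Beyond the saddle point, the path leads on to the ring. The step has a reaction energy that comes to -18.8 kcal/mol in electronic energy between the minima at the two ends of the path at B3LYP-D3(BJ)/def2-SVP in the gas phase. The step shows a reaction energy that comes to -24.8 kcal/mol in electronic energy between the minima at the two ends of the path at ωB97M-V/def2-TZVP//B3LYP-D3(BJ)/def2-SVP in the gas phase. The two sides show a reaction energy that comes to -34.8 kcal/mol in electronic energy between the separate, relaxed molecules of the two sides at ωB97M-V/def2-TZVP//B3LYP-D3(BJ)/def2-SVP in the gas phase. The blind forecast of -28.0 kcal/mol for the reaction energy in electronic energy between the separate, relaxed molecules of the two sides at ωB97M-V/def2-TZVP//B3LYP-D3(BJ)/def2-SVP in the gas phase came out 6.8 kcal/mol too high.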